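Notes to self on the loss of a hydrogen molecule from `CNC(=O)[N:9]([CH3:6])[CH3:4]`. Start with what is drawn. N9 is a urea nitrogen: it carries the carbonyl carbon on one side and two methyl groups, C4 and C6, on the other. The far nitrogen of the urea has its own methyl group and one hydrogen, and neither takes part. With labels the step is `CNC(=O)[N:9]([CH3:6])[CH3:4]>>CNC(=O)[N+:9]([CH2-:6])=[CH2:4].[H][H]`. H6 sits on C6 and H4 sits on C4. C6-H6 breaks, C4-H4 breaks, and H6-H4 forms. No bond appears between C4 and C6. The reacting atoms H6, C6, N9, C4 and H4 close a ring of five atoms at the transition state. In the product `[CH2:4]=[N+:9]([CH2-:6])C(=O)NC` the drawing puts a positive charge on N9, a negative charge on C6 and a double bond from N9 to C4, beside `[H][H]`.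

What would one guess from this alone? The forecaster reasoned that the charge-separated product would be costly, so the transition state should come late. It thought that the carbonyl group would compete for the lone pair on N9 and would do little for the product. The forecaster argued that H4 should leave C4 as a hydride and that H6 should leave C6 as a proton. It reasoned that the hydride departure next to the nitrogen lone pair would be the easier motion, so C4-H4 was expected to stretch before C6-H6. The forecaster pictured a hydride-like stage and then a proton-like stage, so that the path would run in two stages through a single transition state. For the height, the forecaster held that polar eliminations of this sort should carry very large barriers, and that the charge separation should add to the cost.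

Conventions before any number. On energies: unless something else is named, an energy here is an electronic energy at B3LYP-D3(BJ)/def2-SVP in the gas phase, and a barrier is counted from the minimum at the reactant end of the path. On bonding: the bond orders are of Wiberg's kind, in the IAO basis and the charges are IAO charges.

Now walk the path from the reactant end. The thing to watch is the pair of carbon-hydrogen bonds side by side, and the distance between the two hydrogens. Close to the top of the profile, 51% into the stretch of the path in which the bonds change, the electronic energy at B3LYP-D3(BJ)/def2-SVP in the gas phase stands at 77.3 kcal/mol above the minimum at the reactant end of the path; H6-H4 is 0.90 Å long (bond order 0.66), C6-H6 is 1.77 Å long (0.29), C4-H4 is 1.78 Å long (0.29). Where is the saddle point itself? The calculation has it that the transition state comes at 54% of the stretch of the path in which the bonds change. On its position: the blind forecast that the transition state would be late holds: judged by how far the bond changes have come, the transition state is late.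

Next question: what do the two methyl groups do relative to each other? On the sequence: the forecast that C4-H4 would change before C6-H6 along the path does not hold: along the path C4-H4 and C6-H6 change together. For the new bond and its partners, along the path C6-H6 and H6-H4 change together, and along the path C4-H4 and H6-H4 change together. On the shape of the path: the blind forecast that the path would run in two stages does not hold: along the path the bonds change in one stage.

Past the top, look again at the same three distances, and at the energy there. On the product side, 75% into the stretch of the path in which the bonds change, the electronic energy at B3LYP-D3(BJ)/def2-SVP in the gas phase stands at 75.6 kcal/mol above the minimum at the reactant end of the path; H6-H4 is 0.81 Å long (bond order 0.84), C6-H6 is 2.03 Å long (0.13), C4-H4 is 2.03 Å long (0.13).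

Last, how high is the climb? For the path's own profile the calculation gives a barrier of 77.4 kcal/mol in electronic energy above the minimum at the reactant end of the path at B3LYP-D3(BJ)/def2-SVP in the gas phase. A single-point energy on the same geometries gives a barrier of 83.6 kcal/mol in electronic energy above the minimum at the reactant end of the path at ωB97M-V/def2-TZVP//B3LYP-D3(BJ)/def2-SVP in the gas phase. On the height: the blind forecast of 98.0 kcal/mol for the barrier in electronic energy above the minimum at the reactant end of the path at B3LYP-D3(BJ)/def2-SVP in the gas phase came out 20.6 kcal/mol too high.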